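Let us see what sits on the reacting atoms in `[CH2:1]=[CH:5][CH:8]=[O:9].CS/[CH:3]=[CH:7]/C>>CS[C@@H:3]1[O:9][CH:8]=[CH:5][CH2:1][C@H:7]1C`. On the left, C1 is a methylene end, double-bonded to C5. C5 is joined to C8, and C8 carries the oxygen O9 by a double bond. In the second molecule, C3 bears the methylthio group, C7 bears a methyl group, and a double bond joins the two. The product is a ring of six atoms. Two new bonds form, C1-C7 and O9-C3. C5-C8 rises to a double bond. C1-C5 drops to a single bond, C8-O9 drops to a single bond, and C7-C3 drops to a single bond.

The step drawn here, read from left to right, is a hetero-Diels-Alder reaction of a heterodiene with an alkene. The group on the alkene carbon without the donor sits under the heterodiene's two inner atoms, and the donor group on the alkene points away from them.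

What should we look for on the board? The forecaster reasoned that the sulfur group should ease the climb against a plain alkene. It thought that the heterodiene would give some of that back, and that the heterodiene would have to adopt a less favoured planar conformation. The forecaster expected a downhill step because two pi bonds would give way to two sigma bonds and a strong carbon-oxygen bond would be among them.

Now we put numbers on the board, and the level is ωB97M-V/def2-TZVP//B3LYP-D3(BJ)/def2-SVP in the gas phase, the energies are given in electronic energy and a barrier is counted from the separated molecules, unless something else is named. The calculation finds a barrier of 18.7 kcal/mol at ωB97M-V/def2-TZVP//B3LYP-D3(BJ)/def2-SVP in the gas phase, in electronic energy, above the separated molecules. The blind forecast of 20.0 kcal/mol for the barrier in electronic energy above the separated molecules at ωB97M-V/def2-TZVP//B3LYP-D3(BJ)/def2-SVP in the gas phase proved 1.3 kcal/mol too high, which counts as a hit.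

We start from that bare electronic energy and go through the other kinds in turn. Zero-point energy is the vibrational energy that a molecule keeps in its lowest state. With it we have a barrier of 20.9 kcal/mol at ωB97M-V/def2-TZVP//B3LYP-D3(BJ)/def2-SVP in the gas phase, in electronic energy with zero-point energy, above the separated molecules. Enthalpy gives us a barrier of 19.9 kcal/mol at ωB97M-V/def2-TZVP//B3LYP-D3(BJ)/def2-SVP in the gas phase, in enthalpy, above the separated molecules. Free energy brings us to a barrier of 34.4 kcal/mol at ωB97M-V/def2-TZVP//B3LYP-D3(BJ)/def2-SVP in the gas phase, in free energy (harmonic, 1 atm), above the separated molecules. Treating the low modes after Grimme, we write a barrier of 34.4 kcal/mol at ωB97M-V/def2-TZVP//B3LYP-D3(BJ)/def2-SVP in the gas phase, in free energy (low modes after Grimme, 1 atm), above the separated molecules. Then we change the standard state and have a barrier of 32.5 kcal/mol at ωB97M-V/def2-TZVP//B3LYP-D3(BJ)/def2-SVP in the gas phase, in free energy (harmonic, 1 M), above the separated molecules. With both changes in place, the board carries a barrier of 32.6 kcal/mol at ωB97M-V/def2-TZVP//B3LYP-D3(BJ)/def2-SVP in the gas phase, in free energy (low modes after Grimme, 1 M), above the separated molecules.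

Now we keep the structures and change the level. One set of structures, the saddle point and the minima on both sides as optimised at B3LYP-D3(BJ)/def2-SVP, gives a barrier in electronic energy above the separated molecules in the gas phase of 10.6 kcal/mol at B3LYP-D3(BJ)/def2-SVP, 19.8 kcal/mol at B3LYP/6-31G(d), 17.3 kcal/mol at ωB97X-D/6-311+G(d,p), 15.2 kcal/mol at ωB97X-D/def2-SVP and 18.7 kcal/mol at ωB97M-V/def2-TZVP. Going through them one at a time, set against B3LYP-D3(BJ)/def2-SVP, ωB97X-D/def2-SVP//B3LYP-D3(BJ)/def2-SVP raises the barrier, counted from the separated molecules, by 4.6 kcal/mol; both barriers are in electronic energy in the gas phase. Next on the board, set against B3LYP-D3(BJ)/def2-SVP, ωB97X-D/6-311+G(d,p)//B3LYP-D3(BJ)/def2-SVP raises the barrier, counted from the separated molecules, by 6.7 kcal/mol; both barriers are in electronic energy in the gas phase. The remaining entry reads across too: set against B3LYP-D3(BJ)/def2-SVP, B3LYP/6-31G(d)//B3LYP-D3(BJ)/def2-SVP raises the barrier, counted from the separated molecules, by 9.2 kcal/mol; both barriers are in electronic energy in the gas phase.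

Last come the media. With toluene, at B3LYP-D3(BJ)/def2-SVP, in electronic energy, a conductor-like polarizable continuum model of toluene in place of the gas phase raises the barrier, counted from the separated molecules, by 1.2 kcal/mol. Beside that entry, at B3LYP-D3(BJ)/def2-SVP, in electronic energy, the SMD (solvation model based on density) continuum model of toluene in place of the gas phase raises the barrier, counted from the separated molecules, by 1.5 kcal/mol. Turning to acetonitrile, at B3LYP-D3(BJ)/def2-SVP, in electronic energy, a conductor-like polarizable continuum model of acetonitrile in place of the gas phase raises the barrier, counted from the separated molecules, by 2.2 kcal/mol. Its second model stands next to it, and at B3LYP-D3(BJ)/def2-SVP, in electronic energy, the SMD (solvation model based on density) continuum model of acetonitrile in place of the gas phase raises the barrier, counted from the separated molecules, by 2.0 kcal/mol.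

Where does the step lead? The geometry's own level shows a reaction energy of -25.9 kcal/mol at B3LYP-D3(BJ)/def2-SVP in the gas phase, in electronic energy, between the minima at the two ends of the path. The path ends with a reaction energy of -28.8 kcal/mol at ωB97M-V/def2-TZVP//B3LYP-D3(BJ)/def2-SVP in the gas phase, in electronic energy, between the minima at the two ends of the path. The separated molecules give a reaction energy of -31.7 kcal/mol at ωB97M-V/def2-TZVP//B3LYP-D3(BJ)/def2-SVP in the gas phase, in electronic energy, between the separate, relaxed molecules of the two sides. The blind forecast of -25.0 kcal/mol for the reaction energy in electronic energy between the separate, relaxed molecules of the two sides at ωB97M-V/def2-TZVP//B3LYP-D3(BJ)/def2-SVP in the gas phase proved 6.7 kcal/mol too high.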